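Let us start with what sits on the reacting atoms. In `[CH2:8]=[N+:1]([O-:6])C1CC1` the nitrogen N1 carries a cyclopropyl group and the oxygen O6, and it is doubly bonded to a bare methylene end, C8. The drawing puts a formal plus charge on N1 and a formal minus charge on O6. In `C[C:5]#[C:3]c1cccc(F)c1` the triple bond joins C5, which bears a methyl group, to C3, which bears a fluorinated phenyl ring. Each alkyne carbon carries a substituent.

We write the step out: `C1CC1[N+:1](=[CH2:8])[O-:6].C[C:5]#[C:3]c1cccc(F)c1>>C[C:5]1=[C:3](c2cccc(F)c2)[CH2:8][N:1](C2CC2)[O:6]1`.

As drawn, from left to right, this step is a 1,3-dipolar cycloaddition of a nitrone to an alkyne.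

Reading the drawing, C8-C3 forms and O6-C5 forms. The product ring holds five atoms: N1, O6, C5, C3 and C8. C8-N1 drops to a single bond, and C3-C5 drops to a double bond.

How high should this climb be? The forecaster reasoned that a group on each alkyne end would raise the barrier compared with a terminal alkyne. It reasoned that the aryl ring would also have to rotate out of full conjugation in the forming ring. The forecaster argued that exchanging the triple bond and the nitrone pi system for two sigma bonds and a ring double bond should release a great deal of energy. The forecaster thought that the weak nitrogen-oxygen single bond of the product would temper this a little.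

Now we need numbers, and a convention for them: unless the sentence names something else, read every energy as electronic energy at ωB97M-V/def2-TZVP on geometries from B3LYP-D3(BJ)/def2-SVP in the gas phase and every barrier as measured from the separated molecules. The calculation gives a barrier of 13.8 kcal/mol in electronic energy above the separated molecules at ωB97M-V/def2-TZVP//B3LYP-D3(BJ)/def2-SVP in the gas phase. For the height of the climb, the blind forecast of 20.0 kcal/mol for the barrier in electronic energy above the separated molecules at ωB97M-V/def2-TZVP//B3LYP-D3(BJ)/def2-SVP in the gas phase proved 6.2 kcal/mol too high.

Where do we count from? The two partners form a complex at the reactant end of the path, and that minimum is a second starting point. From it we read a barrier of 20.7 kcal/mol in electronic energy above the complex of the two partners at ωB97M-V/def2-TZVP//B3LYP-D3(BJ)/def2-SVP in the gas phase. Counted from the complex of the two partners the barrier in electronic energy at B3LYP-D3(BJ)/def2-SVP in the gas phase is 8.9 kcal/mol higher than counted from the separated molecules. The depth of the complex is no sharp number here: in a double-zeta basis close partners borrow each other's basis functions, and that lowers both the complex and the transition state by a few kcal/mol against the separated molecules.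

What does the choice of method do? We keep the structures and walk along the board: one set of structures, the saddle point and the minima on both sides as optimised at B3LYP-D3(BJ)/def2-SVP, gives a barrier in electronic energy above the separated molecules in the gas phase of 9.9 kcal/mol at B3LYP-D3(BJ)/def2-SVP, 12.0 kcal/mol at PBE0-D3(BJ)/def2-TZVP, 12.0 kcal/mol at ωB97X-D/def2-SVP, 16.1 kcal/mol at ωB97X-D/def2-TZVP and 13.8 kcal/mol at ωB97M-V/def2-TZVP. Now the shifts, one method at a time. With B3LYP-D3(BJ)/def2-SVP as the reference, PBE0-D3(BJ)/def2-TZVP//B3LYP-D3(BJ)/def2-SVP gives a barrier, counted from the separated molecules, that is 2.1 kcal/mol higher, in electronic energy in the gas phase. Then, with B3LYP-D3(BJ)/def2-SVP as the reference, ωB97X-D/def2-SVP//B3LYP-D3(BJ)/def2-SVP gives a barrier, counted from the separated molecules, that is 2.1 kcal/mol higher, in electronic energy in the gas phase. At the end of this row, with B3LYP-D3(BJ)/def2-SVP as the reference, ωB97X-D/def2-TZVP//B3LYP-D3(BJ)/def2-SVP gives a barrier, counted from the separated molecules, that is 6.2 kcal/mol higher, in electronic energy in the gas phase.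

Where does the step lead? The step has a -51.5 kcal/mol reaction energy in electronic energy between the separate, relaxed molecules of the two sides at ωB97M-V/def2-TZVP//B3LYP-D3(BJ)/def2-SVP in the gas phase. The blind forecast of -45.0 kcal/mol for the reaction energy in electronic energy between the separate, relaxed molecules of the two sides at ωB97M-V/def2-TZVP//B3LYP-D3(BJ)/def2-SVP in the gas phase proved 6.5 kcal/mol too high. The path shows a -40.8 kcal/mol reaction energy in electronic energy between the minima at the two ends of the path at ωB97M-V/def2-TZVP//B3LYP-D3(BJ)/def2-SVP in the gas phase. We also read a -37.5 kcal/mol reaction energy in electronic energy between the minima at the two ends of the path at B3LYP-D3(BJ)/def2-SVP in the gas phase.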